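I start where the forecaster started, with the structures alone. The forecaster reasoned that both hydrogens on one ring carbon would leave as one molecule of dihydrogen. The forecaster pictured the carbon left behind as divalent, with the neighbouring oxygen expected to lend a lone pair to it. That help, it reasoned, should make the climb cheaper than it would be at a plain ring methylene. Still, the forecaster argued that two carbon-hydrogen bonds would have to be paid for with only one new bond in return. The barrier was therefore expected to stay very high.

Next, the geometry it expected. The forecaster held that the two departing hydrogens would be treated unequally, with one of the old bonds expected to be stretched further than the other. The forecaster thought that the new bond between the hydrogens would already be close to its final length at the top. It reasoned that the old bonds should be some way into breaking there, and that the top would therefore look like the products. On that reasoning the forecaster concluded that the transition state would be late.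

Now I look at the structures myself. The reactant is `CC[C@H]1CC[CH2:5][O:8]1`. It is a five-membered ring with one oxygen, O8. An ethyl group stands on the ring carbon on one side of O8. C5 is the ring carbon on the other side, and it carries H5a and H5b. The products are `CC[C@H]1CC[C-:5]=[O+:8]1` and `[H][H]`. So C5-H5a breaks. C5-H5b breaks. H5a-H5b forms. The three reacting atoms make a ring of three at the top. In the product C5 is drawn with a negative charge and O8 with a positive one, and C5-O8 rises to a double bond.

Where do the hydrogens begin? The calculation gives a C5-H5a distance of 1.10 Å at the reactant end of the path and a C5-H5b distance of 1.11 Å. I go on to the saddle point. There the calculation gives lengths of 0.98 Å for H5a-H5b and 1.26 Å for C5-H5a and 1.87 Å for C5-H5b at the transition state. For the end of the journey it gives an H5a-H5b distance of 0.76 Å at the product end of the path.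

I want bond orders next, and a convention comes with them: the charges are IAO charges and the bond orders are of Wiberg's kind, in the IAO basis, at B3LYP-D3(BJ)/def2-SVP. On the two old bonds, the bond order of C5-H5b at the transition state, 0.47, is smaller than that of C5-H5a, 0.57. The bond to oxygen is my next question. The calculation gives a bond order of 1.27 for C5-O8 at the transition state. How far along is everything? By the calculation, on average the three forming and breaking bonds stand at 43% of their change in bond order. As for the course of the path, along the path the bonds change in one stage.

The charges tell me what kind of hydrogen H5b is. At the start the calculation gives 0.11 e on H5b at the reactant end of the path. At the top it gives -0.12 e on H5b at the transition state and 0.14 e on H5a.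

Now the energy. One convention: barriers are counted from the minimum at the reactant end of the path; unless something else is named they are given in electronic energy, in the gas phase, at M06-2X/def2-TZVP//B3LYP-D3(BJ)/def2-SVP. By the calculation, the same saddle point gives a barrier in electronic energy above the minimum at the reactant end of the path in the gas phase of 82.8 kcal/mol at B3LYP-D3(BJ)/def2-SVP, 86.8 kcal/mol at ωB97M-V/def2-TZVP and 89.7 kcal/mol at M06-2X/def2-TZVP. For the whole step the calculation gives a reaction energy of 70.7 kcal/mol in electronic energy between the minima at the two ends of the path at M06-2X/def2-TZVP//B3LYP-D3(BJ)/def2-SVP in the gas phase.

I go through the items one at a time. On the height: the blind forecast of 83.0 kcal/mol for the barrier in electronic energy above the minimum at the reactant end of the path at M06-2X/def2-TZVP//B3LYP-D3(BJ)/def2-SVP in the gas phase came out 6.7 kcal/mol too low. On the new bond: the blind forecast of 0.97 Å for H5a-H5b at the transition state came out 0.01 Å too short, which counts as a hit. On one of the old bonds: the forecast of 1.45 Å for C5-H5a came out 0.19 Å too long. On the look of the top: the blind forecast that the transition state would be late does not hold: this is a central transition state.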